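Both reactions join a nitrone to methyl vinyl ether, and the drawn structures show at once where they differ. The ethyl member is drawn as `CC[N+:2](=[CH2:3])[O-:4].CO[CH:6]=[CH2:9]>>CC[N:2]1[CH2:3][CH2:9][C@H:6](OC)[O:4]1`; the phenyl member is drawn as `c1ccc([N+:2](=[CH2:3])[O-:4])cc1.CO[CH:6]=[CH2:9]>>CO[C@H:6]1[O:4][N:2](c2ccccc2)[CH2:3][CH2:9]1`. In each nitrone, C3 carries two hydrogens and no other group, O4 carries the formal negative charge, and N2, between them, carries the formal positive charge. In the vinyl ether the methoxy group stands on C6, and C9 is the bare methylene end. Two bonds form, C3-C9 and O4-C6, so a ring of five atoms closes, made up of N2, C3, C9, C6 and O4. C3-N2 and C9-C6 each drop to a single bond.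

The one change is the group on N2: ethyl in one member, phenyl in the other. N2 gains no bond in the drawing, but it is the neighbour of both C3 and O4, the nitrone atoms that do. Each member is taken on its endo path, with the reacting atoms in a ring of five atoms at the transition state.

The forecaster reasoned that a phenyl group on N2 would conjugate with the carbon-nitrogen-oxygen system and lower the empty orbital of the dipole. The forecaster expected this to strengthen the key orbital interaction with the vinyl ether. It thought that an ethyl group would leave that orbital relatively high. Against this, the forecaster argued that the phenyl group would stabilize the planar nitrone and that part of its conjugation would be lost as N2 pyramidalized. The forecaster judged the first effect the stronger and concluded that the phenyl member would have the lower barrier. It expected the margin to stay limited because the two effects should partly cancel.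

The level is ωB97M-V/def2-TZVP//B3LYP-D3(BJ)/def2-SVP in the gas phase, the energies are given in electronic energy and a barrier is counted from the separated molecules, unless something else is named. On the direction of the effect, the blind forecast that the phenyl member would have the lower barrier holds: the barrier in electronic energy above the separated molecules at ωB97M-V/def2-TZVP//B3LYP-D3(BJ)/def2-SVP in the gas phase for the ethyl member, 13.1 kcal/mol, is higher than that for the phenyl member, 8.7 kcal/mol. The blind forecast of 1.5 kcal/mol for the gap by which the phenyl member would lie below the other, both barriers taken in electronic energy above the separated molecules at ωB97M-V/def2-TZVP//B3LYP-D3(BJ)/def2-SVP in the gas phase, came out 2.9 kcal/mol too small. Stated from one member to the other, the barrier in electronic energy above the separated molecules at ωB97M-V/def2-TZVP//B3LYP-D3(BJ)/def2-SVP in the gas phase of the ethyl member lies 4.4 kcal/mol above that of the phenyl member.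

What do the two transition states look like? Bond orders are Wiberg bond orders in the IAO basis, at B3LYP-D3(BJ)/def2-SVP. The transition state is early in both members. The varied group stands on N2, the neighbour of O4. The next bond to ask about is O4-C6. For that bond, the share of its change in bond order that O4-C6 has made at the transition state of the ethyl member, 29%, is larger than that at the transition state of the phenyl member, 23%. Then comes C3-C9, on the other side of N2. The two members are about the same in the mean share of their change in bond order that the two forming bonds have made and the share of its change in bond order that C3-C9 has made, all at the transition state. Within the phenyl member, at the transition state of the phenyl member, O4-C6 is less advanced than C3-C9.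

How evenly do the two new bonds change? The synchronicity at the transition state of the phenyl member, 0.74, is smaller than that at the transition state of the ethyl member, 0.82.

Where does the step end? The products are the rings `CC[N:2]1[CH2:3][CH2:9][C@H:6](OC)[O:4]1` and `CO[C@@H:6]1[CH2:9][CH2:3][N:2](c2ccccc2)[O:4]1`, each with O4 bonded to both N2 and C6. For these two reactions, the reaction energy in electronic energy between the separate, relaxed molecules of the two sides at ωB97M-V/def2-TZVP//B3LYP-D3(BJ)/def2-SVP in the gas phase for the phenyl member, -43.4 kcal/mol, is lower than that for the ethyl member, -38.8 kcal/mol. A final comparison returns to the barrier, in a second set of energies: the barrier in electronic energy above the separated molecules at B3LYP-D3(BJ)/def2-SVP in the gas phase for the phenyl member, 2.0 kcal/mol, is lower than that for the ethyl member, 7.3 kcal/mol.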